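The 3-fluorophenyl member: `C[C:1]([CH3:3])=[C:4](C)[CH-:10][N+:6]#[C:5]c1cccc(F)c1>>C[C:1](=[CH2:3])/[C:4](C)=[CH:10]\[N:6]=[CH:5]\c1cccc(F)c1`

The pentafluorophenyl member: `C[C:1]([CH3:3])=[C:4](C)[CH-:10][N+:6]#[C:5]c1c(F)c(F)c(F)c(F)c1F>>C[C:1](=[CH2:3])/[C:4](C)=[CH:10]\[N:6]=[CH:5]\c1c(F)c(F)c(F)c(F)c1F`

Each of the two reactions drawn here, read from left to right, is a [1,6] shift of hydrogen from a methyl group, cis to the dipole on the far carbon of the vinyl group, to the nitrile carbon of a C-vinyl nitrile ylide, giving a 2-azatriene.

Same in both members: the dipole has a formal minus on C10 and a formal plus on N6, and its triple bond runs to the nitrile carbon C5. C10 hangs on C4, which carries a methyl group and is double-bonded to C1. C1 carries two methyl groups, and one of them is C3, the one holding H3.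

Two bonds form or break as drawn: H3-C5 forms and H3-C3 breaks. The drawing rearranges around that shift: C3-C1 rises to a double bond, C1-C4 drops to a single bond, C4-C10 rises to a double bond, and the triple bond of the dipole is drawn as a double bond on the right. The formal charges are gone there.

The one changed group is the aryl ring on C5. In the 3-fluorophenyl member it has a single fluorine, in the meta position; in the pentafluorophenyl member all five free ring positions have fluorine. This ring sits directly on C5, an atom that gains a bond.

Each product is a neutral azatriene: C3 is now a methylene end, and C5 bears the former H3 and the aryl ring.

No structure is optimised anew in the solvent model: the geometries are the gas-phase ones; which barrier is the lower is said only for gaps over 1.0 kcal/mol; both members' barriers are counted from the reactant at its lowest located minimum; every barrier below is an electronic energy at B3LYP-D3(BJ)/def2-SVP.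

The barriers in the gas phase are 11.3 kcal/mol for the 3-fluorophenyl member and 10.8 kcal/mol for the pentafluorophenyl member; with 0.5 kcal/mol between the two, the barriers are too close to call.

The 3-fluorophenyl member comes to a barrier of 12.6 kcal/mol in a conductor-like polarizable continuum model of acetonitrile, the pentafluorophenyl member to one of 11.4 kcal/mol, a gap of 1.2 kcal/mol with the pentafluorophenyl member as the lower.

The 3-fluorophenyl member's barrier moves by +1.3 kcal/mol from the gas phase to the conductor-like model of acetonitrile, the pentafluorophenyl member's by +0.6 kcal/mol; the pentafluorophenyl member's barrier less the 3-fluorophenyl member's makes a gap of -0.5 kcal/mol before the change and of -1.2 kcal/mol after, a move of 0.7 kcal/mol.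

For the 123 pairs counted in this class, which 113 reactions make up, a single barrier moves by a median of 1.1 kcal/mol, the gap of a pair by a median of 0.2 kcal/mol, signs left aside; eight of ten gaps stay within 0.6 kcal/mol; taken over the 40 pairs whose gap is called in the gas phase: the same order in the conductor-like model of acetonitrile in 33, the other order in none, too close to call in 7; the class's count takes in this pair too.

With a further pair of the class in view, the gap in the conductor-like model of acetonitrile is usually found within 0.6 kcal/mol of the gap in the gas phase; the barriers themselves move at least twice as far: 1.1 kcal/mol in the median against 0.2 kcal/mol; the 0.6 kcal/mol comes from the spread of the gaps' moves and says nothing of the error of the continuum model.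

Worked on this pair: a move of 0.7 kcal/mol, beyond the allowance of 0.6 kcal/mol; and an order that cannot be called in the gas phase is called in the conductor-like model of acetonitrile: the lower barrier is the pentafluorophenyl member's.

How often such an estimate holds was counted on some computed cases of the class; for further cases it may hold less often.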